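`CS[C:1](=[S:3])[O:7][C@@H:4](C)[CH2:2]C#N`

Which of the bonds H2-S3, H2-C2 and C4-O7 have to be made, and which broken, in `CS[C:1](=[S:3])[O:7][C@@H:4](C)[CH2:2]C#N>>CS[C:1]([SH:3])=[O:7].C/[CH:4]=[CH:2]\C#N`?

The step drawn here, read from left to right, is a Chugaev elimination.

H2-S3 forms, and H2-C2 and C4-O7 break. That is one new bond and two lost. The hydrogen H2 passes from carbon C2 to sulfur S3, and oxygen O7 parts from carbon C4.

What does the one molecule on the left hold at these atoms? The reactant `CS[C:1](=[S:3])[O:7][C@@H:4](C)[CH2:2]C#N` is a xanthate ester. C1 has three neighbours: S3, joined by a double bond; O7, joined by a single bond; and a second sulfur that carries a methyl group. O7 links C1 to C4. C4 is a stereocentre as drawn, and bears a hydrogen, a methyl group, O7 and C2. C2 is a methylene carbon, and bears H2, a second hydrogen and the cyano group.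

Which bonds stay in place and change their order? C2-C4 rises to a double bond. O7-C1 rises to a double bond. C1-S3 drops to a single bond.

How do the reacting atoms connect at the saddle point? There they form a ring of six atoms: H2, S3, C1, O7, C4 and C2. Each neighbouring pair in that ring shares one of the six bonds that change.

What comes out? Two molecules do. In `CS[C:1](=[O:7])[SH:3]`, C1 bears a carbonyl oxygen, O7, and S3 now carries the former H2 as a thiol. In `C/[CH:4]=[CH:2]\C#N`, a new double bond joins C2 and C4. C4 bears its methyl group and one hydrogen, and C2 bears the cyano group and one hydrogen. As drawn, the methyl and cyano groups stand on the same side of that double bond.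

Barriers from the reactant at its lowest located minimum, in electronic energy, in the gas phase, on geometries optimised at B3LYP-D3(BJ)/def2-SVP. Between M06-2X/def2-TZVP and ωB97M-V/def2-TZVP this step's barrier moves by -1.8 kcal/mol: from 44.4 kcal/mol to 42.6 kcal/mol. Over 105 steps of the class, computed alike, that change has a median of -1.6 kcal/mol; its middle eight tenths run from -2.0 kcal/mol to -1.1 kcal/mol: this step lies inside that span. For a next step of this class computed alike: add the class's median to the barrier at M06-2X/def2-TZVP and allow for 0.5 kcal/mol: in eight of ten or more of these steps the sum lay that near the barrier at ωB97M-V/def2-TZVP. On this step itself 44.4 kcal/mol with the median added gives 42.8 kcal/mol, 0.2 kcal/mol from the 42.6 kcal/mol at ωB97M-V/def2-TZVP: within that allowance; taken as it is, the barrier at M06-2X/def2-TZVP misses that at ωB97M-V/def2-TZVP by 1.8 kcal/mol; this step is one of the 105 steps counted.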